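`CCC/[N:5]=[C:2](\C)[CH:9]=[C:4](C)[CH3:3]>>CCC[NH:5]/[C:2](C)=[CH:9]\[C:4](C)=[CH2:3]`

`C[C:4]([CH3:3])=[CH:9]/[C:2](C)=[N:5]/c1cccnc1>>C[C:4](=[CH2:3])/[CH:9]=[C:2](/C)[NH:5]c1cccnc1`

As drawn, from left to right, either reaction is a [1,5] sigmatropic shift of hydrogen from a methyl group, cis to the imine carbon and facing the lone pair of nitrogen, to the nitrogen of a 1-azadiene, giving a dienamine.

The single change between the two structures is the group on N5: a propyl group in the propyl member, a 3-pyridyl ring in the 3-pyridyl member. Everything else in the two molecules is the same. Each reactant holds an open chain of five atoms, N5, C2, C9, C4 and C3, with double bonds between N5 and C2 and between C9 and C4. C2 carries a methyl group, C9 one hydrogen, and C4 a methyl group beside C3, which is itself a methyl carbon holding H3. In both reactions one bond forms, H3-N5, and one breaks, H3-C3. Along the chain, C3-C4 rises to a double bond, C4-C9 drops to a single bond, C9-C2 rises to a double bond and C2-N5 drops to a single bond. The changed group sits directly on N5, the atom that takes up H3. The propyl group is joined through its end carbon. The 3-pyridyl ring is joined through a ring carbon, and one further ring carbon separates that atom from the ring nitrogen, which stands outside the reacting atoms. Each product is a dienamine: N5 bears the former H3, its own group and C2, and C3 is a methylene end.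

Each structure is the one optimised in the gas phase, with the solvent model added by a single-point calculation; the kind of energy and the level stay the same throughout: electronic energy, at B3LYP-D3(BJ)/def2-SVP; two barriers that lie 1.0 kcal/mol or less apart count as too close to call; the zero of both barriers is the reactant at its lowest located minimum. In the gas phase one finds a barrier of 23.6 kcal/mol for the propyl member and of 25.1 kcal/mol for the 3-pyridyl member; the propyl member's is the lower by 1.5 kcal/mol. For the propyl member the barrier in a conductor-like polarizable continuum model of acetonitrile is 23.7 kcal/mol, for the 3-pyridyl member it is 25.4 kcal/mol; the propyl member's is the lower by 1.7 kcal/mol. The barriers move by +0.1 kcal/mol for the propyl member and by +0.3 kcal/mol for the 3-pyridyl member between the gas phase and the conductor-like model of acetonitrile: the gap (the 3-pyridyl member's barrier less the propyl member's) goes from +1.5 kcal/mol to +1.7 kcal/mol and so moves by 0.2 kcal/mol. Over 188 counted pairs, made of 146 reactions of this class, barriers move by 0.5 kcal/mol in the median, gaps by 0.4 kcal/mol, each taken without its sign; in eight of ten pairs the gap moves by 0.9 kcal/mol at most; where the gap is called in the gas phase, in 106 pairs, the order holds in the conductor-like model of acetonitrile in 99, turns in none and is too close to call in 7; this pair is among those counted. When a further pair of the class is taken up, what the gap is in the gas phase serves as the estimate in the conductor-like model of acetonitrile, and eight of ten stay within 0.9 kcal/mol of that; against a gap's 0.4 kcal/mol, a barrier's own median move is 0.5 kcal/mol: more, but not twice as much; how true the continuum model is lies outside these numbers. For this pair the gap's move is 0.2 kcal/mol: within the 0.9 kcal/mol that covers eight cases of ten; and the order stands: the lower barrier is the propyl member's in the gas phase and in the conductor-like model of acetonitrile.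

How often such an estimate holds was counted on some computed cases of the class; for further cases it may hold less often.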